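`CCC(=O)[N-:8][N+:1](C)=[CH2:2].N#CC[CH:9]=[CH2:7]>>CCC(=O)[N:8]1[N:1](C)[CH2:2][CH2:7][C@H:9]1CC#N`

`CCC(=O)[N-:8][N+:1](C)=[CH2:2].COC(=O)[CH:9]=[CH2:7]>>CCC(=O)[N:8]1[N:1](C)[CH2:2][CH2:7][C@H:9]1C(=O)OC`

Taken from left to right as drawn, each of the two reactions is a 1,3-dipolar cycloaddition of an azomethine imine to an alkene.

The single change between the two reactions is the group on C9: cyanomethyl in the cyanomethyl member, methoxycarbonyl in the methoxycarbonyl member. On the left-hand side of each reaction stand two separate molecules. One is the azomethine imine, common to both members: N8 bears a propanoyl group and a negative formal charge, while N1 bears a methyl group and a positive formal charge and is double-bonded to the methylene carbon C2. The other is a terminal alkene, with a double bond between the methylene carbon C7 and C9. On the right-hand side of each reaction stands one molecule, a five-membered ring of N8, N1, C2, C7 and C9 that carries no formal charges. The bonds C2-C7 and N8-C9 are new on this side. C2-N1 drops to a single bond, and C7-C9 drops to a single bond. The varied group stands on C9 on both sides, directly on an atom whose bonds change. In the cyanomethyl member a methylene carbon joins the cyano group to C9; in the methoxycarbonyl member the carbonyl carbon of the ester group is itself bonded to C9.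

Structures are not part of the comparison: reactants and products are the gas-phase ones in both media; right-hand side less left-hand side, taken between the separate, relaxed molecules of the two sides: that is either member's reaction energy; the level B3LYP-D3(BJ)/def2-SVP and electronic energy are common to the four reaction energies; a difference of 1.0 kcal/mol or less is too close to call; above that, the lower reaction energy is the more negative or less positive one. In the gas phase the cyanomethyl member shows a reaction energy of -52.6 kcal/mol, the methoxycarbonyl member one of -47.8 kcal/mol: the cyanomethyl member is lower in reaction energy by 4.8 kcal/mol. In a conductor-like polarizable continuum model of toluene the reaction energy of the cyanomethyl member is -50.3 kcal/mol and that of the methoxycarbonyl member -46.3 kcal/mol: a difference of 4.0 kcal/mol, and the cyanomethyl member lies lower. Run the methoxycarbonyl member's reaction forwards and the cyanomethyl member's backwards, on paper: the energy of that exchange is the methoxycarbonyl member's reaction energy less the cyanomethyl member's. The shifts from the gas phase to the conductor-like model of toluene are +2.3 kcal/mol (the cyanomethyl member) and +1.5 kcal/mol (the methoxycarbonyl member): the difference goes from +4.8 kcal/mol to +4.0 kcal/mol, a change of 0.8 kcal/mol. From 303 reactions of this class 288 pairs were formed and counted: one reaction energy shifts by 2.9 kcal/mol and a pair's difference by 0.4 kcal/mol (median sizes); in eight pairs out of ten the difference changes by 0.8 kcal/mol at most; a lower member is named in the gas phase in 200 pairs; in the conductor-like model of toluene that member stays lower in 184, gives way in none, and the call is too close in 16; the pairs counted for the class include this pair. In the case of one more pair from this class, carry the difference in the gas phase over unchanged; eight times out of ten the difference in the conductor-like model of toluene lies within 0.8 kcal/mol of that; the ranking is kept in 184 of 200 ranked pairs; for a single reaction energy the median shift is 2.9 kcal/mol: at least twice a difference's 0.4 kcal/mol; what is measured is the change of medium, not the error of the continuum model. Held against that rule, this pair's difference changes by 0.8 kcal/mol, within the rule's 0.8 kcal/mol; and the cyanomethyl member keeps the lower reaction energy from the gas phase to the conductor-like model of toluene.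

How often such an estimate holds was counted on some computed cases of the class; for further cases it may hold less often.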